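At the reactant end of the path stands `N#C[CH2:7][C:1](=O)[CH:8]=[N+:2]=[N-:4]`, with all of its bonds as drawn. The carbonyl carbon C1 carries three neighbours: its oxygen, the methylene carbon C7, which in turn holds the cyano group, and the carbon C8. C8 bears one hydrogen and is joined through N2 to the terminal nitrogen N4. The products are `N#C[CH2:7][CH:8]=[C:1]=O` and `[N:2]#[N:4]`. Reading the one set of structures against the other shows what must happen. The bond C8-N2 breaks, and the two nitrogen atoms leave as a molecule of their own. The bond C7-C1 breaks and the bond C7-C8 forms, so the methylene carbon, with the cyano group still attached to it, moves from the carbonyl carbon to its neighbour. The bond N2-N4 rises to a triple bond, and the bond C1-C8 rises to a double bond, which leaves C1 doubly bonded both to oxygen and to carbon.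

Three things are open. Does the nitrogen leave while the methylene group migrates, or do these events come one after the other? Where on the path does the transition state lie? How high is the barrier? To follow the bonds a measure is needed: bond orders are Wiberg bond orders in the IAO basis and charges are IAO charges. For the energies, barriers are counted from the minimum at the reactant end of the path; unless something else is named they are given in electronic energy, in the gas phase, at B3LYP-D3(BJ)/def2-SVP.

The place to look at on the way up is C8, which holds the departing nitrogen and is the goal of the migrating carbon. In the calculation, at 24% of the stretch of the path in which the bonds change the electronic energy at B3LYP-D3(BJ)/def2-SVP in the gas phase is 43.5 kcal/mol above the minimum at the reactant end of the path, with C7-C8 at 2.38 Å (bond order 0.06), C7-C1 at 1.59 Å (0.85), C8-N2 at 1.89 Å (0.55). The three bonds can be read side by side there, and the sequence of the two that meet at C8 is settled along the whole course: along the path C8-N2 changes before C7-C8. The same question can be put for the bond that the methylene carbon has to give up, and here along the path C8-N2 changes before C7-C1. Is there a resting place between the departure of nitrogen and the migration? The computed profile has its own word on that: the path runs in one stage.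

Next comes the top of the profile. On its position, the transition state lies at 43% of the stretch of the path in which the bonds change. The height of this saddle point comes out as a 47.6 kcal/mol barrier in electronic energy above the minimum at the reactant end of the path at B3LYP-D3(BJ)/def2-SVP in the gas phase. An energy evaluated on the same geometries with the second method yields a 37.7 kcal/mol barrier in electronic energy above the minimum at the reactant end of the path at ωB97M-V/def2-TZVP//B3LYP-D3(BJ)/def2-SVP in the gas phase.

Beyond the saddle point the nitrogen molecule is on its way out, and what remains to be watched is the methylene carbon C7 between its old partner C1 and its new partner C8. The product end shows where these three atoms stand and what the energy has become: at 99% of the stretch of the path in which the bonds change the electronic energy at B3LYP-D3(BJ)/def2-SVP in the gas phase is 1.4 kcal/mol below the minimum at the reactant end of the path, with C7-C8 at 1.59 Å (bond order 0.90), C7-C1 at 2.13 Å (0.08), C8-N2 at 2.85 Å (0.01).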